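Student: The same ether can rearrange through a chair or a boat; how high is each barrier, and what distinguishes the two saddle points?

Start with the drawn structure, `Clc1ccc(/[CH:8]=[CH:6]/[CH2:1][O:7][CH:2]=[CH2:9])cc1`. O7 is the ether oxygen. On one side it carries the methylene carbon C1, which leads on to the double bond between C6 and C8, and C8 bears the para-chlorophenyl ring. On the other side O7 carries the vinyl group, C2 and the unsubstituted methylene end C9. The chlorine sits at the other end of the aromatic ring from C8.

Both paths change the same bonds. C9-C8 forms and O7-C1 breaks. C2-O7 rises to a double bond, the aldehyde carbonyl, and C1-C6 rises to a double bond, the new vinyl group. C9-C2 drops to a single bond, and C6-C8 drops to a single bond. The reacting atoms form a ring of six atoms at the transition state, and the fork lies in the shape of that ring. The chair path gives `[CH2:1]=[CH:6][C@@H:8]([CH2:9][CH:2]=[O:7])c1ccc(Cl)cc1`, the boat path gives `[CH2:1]=[CH:6][C@H:8]([CH2:9][CH:2]=[O:7])c1ccc(Cl)cc1`; C8 becomes a stereocentre, and the two products as drawn are mirror images. The hand drawn is arbitrary: the ether is achiral, so each path gives both enantiomers.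

What would one say from the structures alone? The forecaster reasoned that a chair would keep the two reacting fragments staggered, whereas a boat would hold them face to face with extra repulsion between filled orbitals at C6 and C2. It reasoned that no ring in the molecule would force the boat shape. The forecaster thought that the aryl group on C8 would stay conjugated in the chair, and that in the boat it would either meet the flagpole hydrogens or twist out of conjugation. The chlorine was expected to act alike on both paths. The forecaster expected that the chair path would have the lower barrier, with a gap somewhat wider than the bare parent ether would have.

For the energies, what follows is electronic energy at ωB97M-V/def2-TZVP on geometries from B3LYP-D3(BJ)/def2-SVP in the gas phase wherever nothing else is named, with each barrier counted from the reactant at its lowest located minimum. On the direction of the gap, the blind forecast that the chair path would have the lower barrier holds: the barrier in electronic energy above the reactant at its lowest located minimum at ωB97M-V/def2-TZVP//B3LYP-D3(BJ)/def2-SVP in the gas phase on the boat path, 37.9 kcal/mol, is higher than that on the chair path, 33.6 kcal/mol. As to its size: the blind forecast of 6.0 kcal/mol for the gap by which the chair path would lie below the other, both barriers taken in electronic energy above the reactant at its lowest located minimum at ωB97M-V/def2-TZVP//B3LYP-D3(BJ)/def2-SVP in the gas phase, came out 1.7 kcal/mol too large, which counts as a hit.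

Stated directly, the barrier in electronic energy above the reactant at its lowest located minimum at ωB97M-V/def2-TZVP//B3LYP-D3(BJ)/def2-SVP in the gas phase of the boat path lies 4.3 kcal/mol above that of the chair path. By these barriers the chair path is favoured over the boat path, of the paths computed. The energy of the products offers nothing to tell the paths apart: the reaction energy in electronic energy between the separate, relaxed molecules of the two sides at ωB97M-V/def2-TZVP//B3LYP-D3(BJ)/def2-SVP in the gas phase on the chair path, -14.3 kcal/mol, and that on the boat path, -14.3 kcal/mol, are about the same.

Now look inside the two saddle points. The optimised chair structure has C9-C8 at 2.38 Å and O7-C1 at 2.00 Å at the chair transition state. The boat structure has C9-C8 at 2.47 Å and O7-C1 at 2.06 Å at the boat transition state. To speak of how far each bond has come we need a convention: the bond orders are of Wiberg's kind, in the IAO basis and the charges are IAO charges, at B3LYP-D3(BJ)/def2-SVP. In the chair, O7-C1 is further along than C9-C8 at the chair transition state. Likewise, at the boat transition state, C9-C8 is less advanced than O7-C1. On the position along the path, the transition state is central in both paths. For the charges, the two paths are about the same in the charge on O7, the charge on C1 and the charge on C8, all at the transition state.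

That leaves the lengths as the place where the two shapes differ. For the breaking bond, O7-C1 at the chair transition state, 2.00 Å, is shorter than that bond at the boat transition state, 2.06 Å. Which C9-C8 distance goes with which barrier?

In this pair the lower barrier in electronic energy above the reactant at its lowest located minimum at ωB97M-V/def2-TZVP//B3LYP-D3(BJ)/def2-SVP in the gas phase goes with the shorter C9-C8 distance at the transition state.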